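`c1ccc([C:3]2=[CH:7][C:6](=[O:8])[C:10](=[O:2])[O:4]2)cc1>>c1ccc([C:3]([CH:7]=[C:6]=[O:8])=[O:4])cc1.[C-:10]#[O+:2]`

`CC(=O)N(C)[C:3]1=[CH:7][C:6](=[O:8])[C:10](=[O:2])[O:4]1>>CC(=O)N(C)[C:3]([CH:7]=[C:6]=[O:8])=[O:4].[C-:10]#[O+:2]`

As drawn, from left to right, either reaction is a loss of carbon monoxide from a furan-2,3-dione to an alpha-oxoketene.

One group is changed between the two structures: C3 carries a phenyl ring in the phenyl member and an acetyl(methyl)amino group in the acetyl(methyl)amino member, with the nitrogen bonded to C3 and also holding a methyl and an acetyl group. The rest is drawn alike, and one set of labels serves for both. Each reactant is a five-membered ring, with O4, C3, C7, C6 and C10 in turn. C3 and C7, which bears the one ring hydrogen, share a double bond; C6 is a carbonyl carbon with O8, and C10 is a carbonyl carbon with O2, bonded to the ring oxygen O4. Two bonds break in either reaction, O4-C10 and C10-C6, which frees C10 with O2 as carbon monoxide. C10-O2 rises to a triple bond, and in the open chain that remains, O4-C3 rises to a double bond, C7-C3 drops to a single bond and C6-C7 rises to a double bond. That chain is the alpha-oxoketene: C3 is now a carbonyl carbon bearing the group, joined through C7 to the ketene end C6 and O8. Note for later: the changed group stands on C3, next to O4, one end of a breaking bond, and two bonds away from C10.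

All barriers here are electronic energies from one level, B3LYP-D3(BJ)/def2-SVP; the two barriers have one kind of zero: the reactant at its lowest located minimum; the energies in both media rest on the geometries optimised in the gas phase; gaps of 1.0 kcal/mol or less are left uncalled.

For the phenyl member the barrier in the gas phase is 28.5 kcal/mol, for the acetyl(methyl)amino member it is 23.6 kcal/mol: the two lie 4.9 kcal/mol apart, and the acetyl(methyl)amino member has the lower barrier.

The barriers in a conductor-like polarizable continuum model of acetonitrile are 32.0 kcal/mol for the phenyl member and 27.8 kcal/mol for the acetyl(methyl)amino member; the acetyl(methyl)amino member's is the lower by 4.2 kcal/mol.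

The change from the gas phase to the conductor-like model of acetonitrile moves the phenyl member's barrier by +3.5 kcal/mol and the acetyl(methyl)amino member's by +4.2 kcal/mol; with its sign, as the acetyl(methyl)amino member's barrier less the phenyl member's, the gap reads -4.9 kcal/mol and then -4.2 kcal/mol: a move of 0.7 kcal/mol.

Taking the counted pairs of the class together, 345 pairs of 238 reactions, the same change of medium moves a barrier by 3.0 kcal/mol in the median and a pair's gap by 0.4 kcal/mol, sizes without sign; eight of ten gaps move by 0.9 kcal/mol or less; the order that is called in the gas phase, in 196 pairs, stands in the conductor-like model of acetonitrile in 183, is turned round in none and is too close to call in 13; this pair is one of those counted.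

With a further pair of the class in view, the gap in the conductor-like model of acetonitrile is estimated as the gap in the gas phase, plus or minus 0.9 kcal/mol in eight cases of ten; a barrier by itself moves by 3.0 kcal/mol in the median, at least twice as far as a gap (0.4 kcal/mol); these numbers are on the change of medium alone, not on how true the continuum model is.

Here the gap moves by 0.7 kcal/mol and so lies within the 0.9 kcal/mol that eight of ten keep; the order of the two holds, with the acetyl(methyl)amino member the lower in the gas phase as in the conductor-like model of acetonitrile.

How often such an estimate holds was counted on some computed cases of the class; for further cases it may hold less often.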